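Two bonds have to break in `C[Si](C)(C)[C:9]1=[C:4](C(F)(F)F)[N:5](C)[C:3](=[O:6])[C:1]1=O>>C[Si](C)(C)[C:9](=[C:1]=O)/[C:4](C(F)(F)F)=[N:5]/C.[C-:3]#[O+:6]`: N5-C3 and C3-C1. Nothing in the drawing forms a bond between atoms that were unbonded. The step drawn here, read from left to right, is a loss of carbon monoxide from a pyrrole-2,3-dione to an imidoylketene. The ring of the reactant has five atoms. The trifluoromethyl group stands on C4, the trimethylsilyl group on C9 and a methyl group on N5. C3 leaves with O6 as carbon monoxide, and the open chain keeps the rest. In that chain N5-C4 rises to a double bond, C1-C9 rises to a double bond, and C9-C4 drops to a single bond, while in the carbon monoxide C3-O6 rises to a triple bond.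

What has to be known before anyone quotes a barrier for this? How high is the saddle point, in which kind of energy, and counted from where? The convention has to come first: energies are given in electronic energy at ωB97M-V/def2-TZVP//B3LYP-D3(BJ)/def2-SVP in the gas phase, unless something else is named, and a barrier is counted from the reactant at its lowest located minimum. The bare electronic energy is the plain place to begin, and here the calculation finds a barrier of 43.9 kcal/mol in electronic energy above the reactant at its lowest located minimum at ωB97M-V/def2-TZVP//B3LYP-D3(BJ)/def2-SVP in the gas phase.

Is that the number to quote, though? Zero-point energy is the vibrational energy that a molecule keeps even at absolute zero. Does the saddle point hold as much of it as the reactant does? Going from electronic energy to electronic energy with zero-point energy at B3LYP-D3(BJ)/def2-SVP in the gas phase lowers the barrier, counted from the reactant at its lowest located minimum, by 3.3 kcal/mol. With that term included, the step has a barrier of 40.6 kcal/mol in electronic energy with zero-point energy above the reactant at its lowest located minimum at ωB97M-V/def2-TZVP//B3LYP-D3(BJ)/def2-SVP in the gas phase.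

And what stands when the kind of energy is enthalpy? The step then shows a barrier of 41.3 kcal/mol in enthalpy above the reactant at its lowest located minimum at ωB97M-V/def2-TZVP//B3LYP-D3(BJ)/def2-SVP in the gas phase. Free energy is what a sceptic asks for next, and its harmonic form at the first standard state gives a barrier of 39.3 kcal/mol in free energy (harmonic, 1 atm) above the reactant at its lowest located minimum at ωB97M-V/def2-TZVP//B3LYP-D3(BJ)/def2-SVP in the gas phase. Does that figure depend on how the low modes are handled? The other treatment yields a barrier of 39.8 kcal/mol in free energy (low modes after Grimme, 1 atm) above the reactant at its lowest located minimum at ωB97M-V/def2-TZVP//B3LYP-D3(BJ)/def2-SVP in the gas phase.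

The standard state remains to be checked. The harmonic form at the second standard state comes to a barrier of 39.3 kcal/mol in free energy (harmonic, 1 M) above the reactant at its lowest located minimum at ωB97M-V/def2-TZVP//B3LYP-D3(BJ)/def2-SVP in the gas phase. For the low modes after Grimme, the same check brings a barrier of 39.8 kcal/mol in free energy (low modes after Grimme, 1 M) above the reactant at its lowest located minimum at ωB97M-V/def2-TZVP//B3LYP-D3(BJ)/def2-SVP in the gas phase.

One question is left: where does the count begin? Every figure so far starts from the reactant at its lowest located minimum. The path also has a minimum at its reactant end, a starting point of its own. From there the calculation has a barrier of 43.9 kcal/mol in electronic energy above the minimum at the reactant end of the path at ωB97M-V/def2-TZVP//B3LYP-D3(BJ)/def2-SVP in the gas phase.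

Where does the step lead? The step has a 32.8 kcal/mol reaction energy in electronic energy between the minima at the two ends of the path at B3LYP-D3(BJ)/def2-SVP in the gas phase. It also has a 23.0 kcal/mol reaction energy in electronic energy between the minima at the two ends of the path at ωB97M-V/def2-TZVP//B3LYP-D3(BJ)/def2-SVP in the gas phase.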